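`C[N+:2](C)([CH2-:4])[CH2:5][CH3:9]`

H9-C4 has to be made, and H9-C9 and C5-N2 have to be broken, in the reaction `C[N+:2](C)([CH2-:4])[CH2:5][CH3:9]>>C[N:2](C)[CH3:4].[CH2:5]=[CH2:9]`.

As drawn, from left to right, this step is an alpha',beta elimination of a free ammonium ylide over five centres, the ylide carbon taking the beta hydrogen, giving an alkene and a tertiary amine.

The reactant `[CH2-:4][N+:2](C)(C)[CH2:5][CH3:9]` is a single molecule with its reacting atoms in one chain. N2 carries the formal positive charge and four carbon substituents: two methyl groups, the methylene C4 and the ethyl group through C5. C4 carries the formal negative charge and two hydrogens besides its bond to N2. C9 is the methyl end of the ethyl group and holds H9 with two further hydrogens; C5 holds two hydrogens. H9 passes from C9 to C4, which becomes a methyl group, and the amine `C[N:2](C)[CH3:4]` has three methyl groups on an uncharged N2. C5 and C9 leave as `[CH2:5]=[CH2:9]`. C5-C9 rises to a double bond.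

Nothing was optimised in a solvent model: the gas-phase geometries are kept, and the energy in such a model is computed on them as they are; barriers are heights above the reactant at its lowest located minimum; the barriers told here are electronic energies, all at B3LYP-D3(BJ)/def2-SVP. For this step the calculation gives a barrier of 14.6 kcal/mol in a conductor-like polarizable continuum model of acetonitrile and of 16.5 kcal/mol in the SMD (solvation model based on density) continuum model of acetonitrile, and the shift is +1.9 kcal/mol. In the class as counted, 35 steps, the median of the shifts is +1.5 kcal/mol, and +1.0 kcal/mol to +1.7 kcal/mol is the span of eight in ten; this step is one of the counted; it lies above that span. Should a further step of the class come up, to get the barrier in the SMD model of acetonitrile, add 1.5 kcal/mol to the one in the conductor-like model of acetonitrile, the margin being 0.5 kcal/mol, the span's greatest distance from the median; such a margin leaves each model's own error aside. On the present step 14.6 kcal/mol plus 1.5 kcal/mol comes out at 16.1 kcal/mol; the barrier computed in the SMD model of acetonitrile is 16.5 kcal/mol, so that 0.4 kcal/mol lies between the two, inside the margin; had nothing been added, 1.9 kcal/mol would lie between the two; the margin goes by the span's longer side, so a step past the end that lies nearer the median may still be inside it. On the same geometries the more reliable ωB97M-V/def2-TZVP puts this step's gas-phase barrier 9.9 kcal/mol higher than B3LYP-D3(BJ)/def2-SVP does.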